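`C/[N:7]=[CH:4]/[CH:8]=[C:5](/c1cccc([N+](=O)[O-])c1)[CH3:9]>>C[NH:7]/[CH:4]=[CH:8]\[C:5](c1cccc([N+](=O)[O-])c1)=[CH2:9]`

`C[Si](C)(C)O/[C:5](=[CH:8]/[CH:4]=[N:7]/C)[CH3:9]>>C[Si](C)(C)O[C:5](/[CH:8]=[CH:4]\[NH:7]C)=[CH2:9]`

One class holds both reactions shown: taken from left to right as drawn, either one is a [1,5] sigmatropic shift of hydrogen from a methyl group, cis to the imine carbon and facing the lone pair of nitrogen, to the nitrogen of a 1-azadiene, giving a dienamine.

Both reactions share one chain of five atoms, N7, C4, C8, C5 and C9, and in both a methyl group stands on N7. On the left-hand side of the 3-nitrophenyl member and of the trimethylsiloxy member alike, N7 is double-bonded to C4, C8 is double-bonded to C5, and C9 is a methyl carbon on C5 that carries H9. On the right-hand side, N7 carries the former H9 and C9 is a terminal methylene carbon. The H9-N7 bond forms and the H9-C9 bond breaks. C4-N7 drops to a single bond, and so does C5-C8. C8-C4 rises to a double bond, and so does C9-C5. The one group that is changed stands on C5, on both sides of each reaction. In the 3-nitrophenyl member, C5 is bonded to a carbon of a benzene ring, and the nitro group sits meta to that carbon, further off from the atoms whose bonds change. In the trimethylsiloxy member, C5 is bonded to an oxygen atom, and that oxygen bears the silicon with its three methyl groups. The group therefore sits on an atom whose bonds change. C9, which gives up H9, is next to C5, and N7, which takes up H9, stands three bonds away from C5.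

What is compared throughout is the electronic reaction energy in the gas phase; which member has the lower, that is the more negative, reaction energy is said only for differences above 1.0 kcal/mol; the four numbers rest on the structures optimised at B3LYP-D3(BJ)/def2-SVP; a reaction energy is, for both members, the difference between the reactant and the product, each at its lowest located minimum, left-hand side subtracted from right-hand side.

For the reaction energy at B3LYP/def2-SVP the calculation returns 2.5 kcal/mol for the 3-nitrophenyl member and 3.6 kcal/mol for the trimethylsiloxy member, so that the 3-nitrophenyl member lies 1.1 kcal/mol lower.

At B3LYP-D3(BJ)/def2-SVP, 2.0 kcal/mol is computed as the reaction energy of the 3-nitrophenyl member, 1.0 kcal/mol as that of the trimethylsiloxy member; neither is named as the lower, since 1.0 kcal/mol is too close to call.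

The difference, the trimethylsiloxy member's reaction energy less the 3-nitrophenyl member's, is itself a reaction energy: that of a formal exchange, the trimethylsiloxy member's reaction run forwards and the 3-nitrophenyl member's run backwards.

The shifts from B3LYP/def2-SVP to B3LYP-D3(BJ)/def2-SVP are -0.5 kcal/mol (the 3-nitrophenyl member) and -2.6 kcal/mol (the trimethylsiloxy member); the difference between the two changes by 2.1 kcal/mol, from +1.1 kcal/mol to -1.0 kcal/mol.

For this class the count runs over 163 pairs, which draw on 135 reactions: signs aside, the median is 0.5 kcal/mol for a reaction energy's shift and 0.3 kcal/mol for a difference's change, and 1.1 kcal/mol bounds the change in eight pairs out of ten; ranking is possible at B3LYP/def2-SVP for 123 pairs: at B3LYP-D3(BJ)/def2-SVP the ranking comes out the same in 104, opposite in none, too close to call in 19; the pairs counted for the class include this pair.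

If a pair is a new one of this class, carry the difference at B3LYP/def2-SVP over unchanged; eight times out of ten the difference at B3LYP-D3(BJ)/def2-SVP lies within 1.1 kcal/mol of that; the lower member stays the lower in 104 of 123 pairs that can be ranked; single reaction energies are shifted more, but less than twice as much: 0.5 kcal/mol against 0.3 kcal/mol in the median; what is measured is the change of level, not the error of either level.

In this pair the difference changes by 2.1 kcal/mol, outside the rule's 1.1 kcal/mol; at B3LYP/def2-SVP the lower reaction energy belongs to the 3-nitrophenyl member; at B3LYP-D3(BJ)/def2-SVP the call is too close.

How often such an estimate holds was counted on some computed cases of the class; for further cases it may hold less often.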